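The question is how high the barrier of the step `COC(=O)[C@]1(SC)C[C@@:6]2(C)[N:9]=[CH:7][C@@H:5]1[N:1]=[N:8]2>>COC(=O)[C@]1(SC)C[C:6](C)=[N:9][CH:7]=[CH:5]1.[N:1]#[N:8]` stands, and which number the word barrier refers to. C6 carries a methyl group and is bonded to N8, N9 and a methylene carbon. C5 carries one hydrogen and is bonded to N1, C7 and the ring carbon that holds the ester group and the methylthio group. N1 and N8 form the azo bridge, and N9 and C7 form an imine bridge. C6-N8 and N1-C5 break. In the drawn product, C6-N9 rises to a double bond, C5-C7 rises to a double bond and C7-N9 drops to a single bond, while N8-N1 leaves as dinitrogen.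

As drawn, from left to right, this step is a retro-Diels-Alder loss of dinitrogen from the bicyclic adduct of an azine and an alkene.

The forecaster reasoned that the reaction should release energy on gaining the strong triple bond of dinitrogen and a conjugated ring. The forecaster judged that the electrons should reorganise through a cyclic array. It expected the stretching of the two breaking bonds to be the main cost. It expected the ester and methylthio groups to act as spectators.

Any number needs a convention: the level is ωB97M-V/def2-TZVP//B3LYP-D3(BJ)/def2-SVP in the gas phase and the energies are given in electronic energy, unless something else is named; a barrier is counted from the reactant at its lowest located minimum. The calculation reaches a barrier of 10.9 kcal/mol in electronic energy above the reactant at its lowest located minimum at ωB97M-V/def2-TZVP//B3LYP-D3(BJ)/def2-SVP in the gas phase. On this climb, the blind forecast of 23.0 kcal/mol for the barrier in electronic energy above the reactant at its lowest located minimum at ωB97M-V/def2-TZVP//B3LYP-D3(BJ)/def2-SVP in the gas phase lies 12.1 kcal/mol over the calculated value.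

The kind of energy comes first. With vibrations included at zero point, the saddle point has a barrier of 9.1 kcal/mol in electronic energy with zero-point energy above the reactant at its lowest located minimum at ωB97M-V/def2-TZVP//B3LYP-D3(BJ)/def2-SVP in the gas phase. Enthalpy comes next, with a barrier of 9.3 kcal/mol in enthalpy above the reactant at its lowest located minimum at ωB97M-V/def2-TZVP//B3LYP-D3(BJ)/def2-SVP in the gas phase. Free energy brings a barrier of 8.6 kcal/mol in free energy (harmonic, 1 atm) above the reactant at its lowest located minimum at ωB97M-V/def2-TZVP//B3LYP-D3(BJ)/def2-SVP in the gas phase. The treatment of the low modes yields a barrier of 8.8 kcal/mol in free energy (low modes after Grimme, 1 atm) above the reactant at its lowest located minimum at ωB97M-V/def2-TZVP//B3LYP-D3(BJ)/def2-SVP in the gas phase. The standard state of a free energy for dissolved species is the reference concentration at which each species is counted. On that footing the harmonic treatment yields a barrier of 8.6 kcal/mol in free energy (harmonic, 1 M) above the reactant at its lowest located minimum at ωB97M-V/def2-TZVP//B3LYP-D3(BJ)/def2-SVP in the gas phase. The low-mode treatment on the same footing arrives at a barrier of 8.8 kcal/mol in free energy (low modes after Grimme, 1 M) above the reactant at its lowest located minimum at ωB97M-V/def2-TZVP//B3LYP-D3(BJ)/def2-SVP in the gas phase.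

The level of theory is the second axis. With the saddle point and the minima on both sides kept as optimised at B3LYP-D3(BJ)/def2-SVP, the barrier in electronic energy above the reactant at its lowest located minimum in the gas phase comes to 8.0 kcal/mol at B3LYP-D3(BJ)/def2-SVP, 9.6 kcal/mol at M06-2X/def2-TZVP, 10.0 kcal/mol at PBE0-D3(BJ)/def2-TZVP, 10.8 kcal/mol at ωB97X-D/6-311+G(d,p) and 10.9 kcal/mol at ωB97M-V/def2-TZVP. Set beside the geometry's own level, in electronic energy in the gas phase, the change from B3LYP-D3(BJ)/def2-SVP to M06-2X/def2-TZVP//B3LYP-D3(BJ)/def2-SVP raises the barrier, counted from the reactant at its lowest located minimum, by 1.6 kcal/mol. Likewise, in electronic energy in the gas phase, the change from B3LYP-D3(BJ)/def2-SVP to PBE0-D3(BJ)/def2-TZVP//B3LYP-D3(BJ)/def2-SVP raises the barrier, counted from the reactant at its lowest located minimum, by 2.0 kcal/mol. In electronic energy in the gas phase, the change from B3LYP-D3(BJ)/def2-SVP to ωB97X-D/6-311+G(d,p)//B3LYP-D3(BJ)/def2-SVP raises the barrier, counted from the reactant at its lowest located minimum, by 2.8 kcal/mol.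

The step ends with a reaction energy in electronic energy between the minima at the two ends of the path at ωB97M-V/def2-TZVP//B3LYP-D3(BJ)/def2-SVP in the gas phase that comes to -40.2 kcal/mol. The path also has a reaction energy in electronic energy between the minima at the two ends of the path at B3LYP-D3(BJ)/def2-SVP in the gas phase that comes to -38.9 kcal/mol. The calculation also holds a reaction energy in electronic energy between the separate, relaxed molecules of the two sides at ωB97M-V/def2-TZVP//B3LYP-D3(BJ)/def2-SVP in the gas phase that comes to -37.5 kcal/mol. The blind forecast of -42.0 kcal/mol for the reaction energy in electronic energy between the separate, relaxed molecules of the two sides at ωB97M-V/def2-TZVP//B3LYP-D3(BJ)/def2-SVP in the gas phase lies 4.5 kcal/mol under the calculated value.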